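`C=[C:3](/[N:7]=[CH:9]\N)[C:6](=C)[OH:4]`

A: Start with what sits on the reacting atoms. C6 carries the hydroxyl group, whose hydrogen is H4 on O4, and a methylene end. C3, bonded to C6, carries a second methylene end and N7. N7 is double-bonded to C9, and C9 bears an amino group and one hydrogen.

B: And the reaction as drawn?

A: It is `C=[C:3](/[N:7]=[CH:9]\N)[C:6](=C)[OH:4]>>C=[C:6]=[O:4].C=[C:3]=[N:7][CH2:9]N`. One molecule goes in and two come out. The fragment holding C6 and O4 keeps the methylene end on C6. The other fragment keeps the second methylene end, N7, C9 and the amino group, and the former H4 now sits on C9.

B: Which bonds must change?

A: H4 moves from O4 to C9: O4-H4 breaks and C9-H4 forms. C6-C3 breaks as well. On the drawn structures, C6-O4 rises to a double bond, C3-N7 rises to a double bond, and C9-N7 drops to a single bond. The atoms H4, O4, C6, C3, N7 and C9 make a ring of six atoms at the transition state.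

B: What should one expect from these structures alone, with no calculation at hand?

A: The forecaster pictured the hydrogen migrating across the ring while the central bond cleaves. The forecaster reasoned that the hydroxyl hydrogen would be loosely held and that C9 would be pulled toward accepting it. It expected the hydrogen transfer to run ahead of the cleavage. The forecaster argued that breaking C6-C3 would cost the most and would be repaid only late by the new double bonds.

B: And the shape of the energy profile?

A: The forecaster judged that two such products from a conjugated reactant would make the step uphill, so the transition state should resemble the products. It expected a well-stretched C6-C3 and an almost complete C9-H4 at that point. The forecaster reasoned that the amino group on C9 and the conjugation in the reactant would lower the barrier somewhat. The forecaster concluded that the path would pass through one transition state in one continuous stage, with no intermediate.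

B: Then to the calculation. In what terms do we speak?

A: The level is B3LYP-D3(BJ)/def2-SVP in the gas phase and the energies are given in electronic energy, unless something else is named; a barrier is counted from the minimum at the reactant end of the path. By bond order is meant the Wiberg bond order in the IAO basis, by charge the IAO charge.

B: Where on the path is the summit?

A: The transition state comes at 37% of the stretch of the path in which the bonds change.

B: How high is it?

A: The climb comes out as a barrier of 76.1 kcal/mol in electronic energy above the minimum at the reactant end of the path at B3LYP-D3(BJ)/def2-SVP in the gas phase. Beside it stands a barrier of 81.6 kcal/mol in electronic energy above the minimum at the reactant end of the path at ωB97M-V/def2-TZVP//B3LYP-D3(BJ)/def2-SVP in the gas phase. The blind forecast of 40.0 kcal/mol for the barrier in electronic energy above the minimum at the reactant end of the path at B3LYP-D3(BJ)/def2-SVP in the gas phase lies 36.1 kcal/mol under the calculated value.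

B: And its position, judged by the bonds?

A: The blind forecast that the transition state would be late holds: judged by how far the bond changes have come, the transition state is late.

B: Take the molecule past the summit. What is there to look at?

A: Three bonds are the ones to watch in the molecule there, C9-H4, O4-H4 and C6-C3: 50% into the stretch of the path in which the bonds change, the electronic energy at B3LYP-D3(BJ)/def2-SVP in the gas phase stands at 74.3 kcal/mol above the minimum at the reactant end of the path; C9-H4 is 1.13 Å long (bond order 0.79), O4-H4 is 1.76 Å long (0.10), C6-C3 is 1.79 Å long (0.50).

B: Now the sequence of the bonds.

A: The blind forecast that C9-H4 would change before C6-C3 along the path holds: along the path C6-C3 lags behind C9-H4. Along the path O4-H4 changes before C6-C3. Bond by bond, C9-H4 is half changed at 25% of the stretch of the path in which the bonds change; O4-H4 is half changed at 25% of that stretch; C6-C3 is half changed at 49% of that stretch.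

B: Does the path break into stages anywhere?

A: The blind forecast that the path would run in one stage holds: the path has a single stage.

B: Follow the same three bonds further along the stretch. What do they look like there?

A: The hydrogen's two bonds and C6-C3 stand like this in the molecule: 95% into the stretch of the path in which the bonds change, the electronic energy at B3LYP-D3(BJ)/def2-SVP in the gas phase stands at 54.8 kcal/mol above the minimum at the reactant end of the path; C9-H4 is 1.10 Å long (bond order 0.90), O4-H4 is 2.05 Å long (0.02), C6-C3 is 2.20 Å long (0.12).

B: And the energy there?

A: The point at 95% of that stretch is not the path's end: its energy stands 21.9 kcal/mol above the minimum at the product end of the path. The calculation gives a reaction energy of 32.9 kcal/mol in electronic energy between the minima at the two ends of the path at B3LYP-D3(BJ)/def2-SVP in the gas phase.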